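Five bonds have to be made or broken in the step `C[C:9](c1ccc([N+](=O)[O-])cc1)=[CH2:10].FC(F)(F)[C:2](=[O:4])[O:8][OH:6]>>C[C@:9]1(c2ccc([N+](=O)[O-])cc2)[CH2:10][O:6]1.FC(F)(F)[C:2]([OH:4])=[O:8]`: C10-O6, C9-O6 and H6-O4 form, while O6-H6 and O6-O8 break. As drawn, from left to right, this step is an epoxidation of an alkene by a peracid (the Prilezhaev reaction).

Read from the structures, O6 leaves the peracid `[O:4]=[C:2]([O:8][OH:6])C(F)(F)F` and ends up bonded to both C9 and C10 of `[CH2:10]=[C:9](C)c1ccc([N+](=O)[O-])cc1`, where the three-membered ring of `C[C@:9]1(c2ccc([N+](=O)[O-])cc2)[CH2:10][O:6]1` closes. H6 starts on O6 and ends on O4, which leaves `[O:8]=[C:2]([OH:4])C(F)(F)F`. C10-C9 drops to a single bond, O8-C2 rises to a double bond and C2-O4 drops to a single bond. C9 carries the methyl group and the aryl ring with its nitro group, C10 is a methylene end, and C2 carries the trifluoromethyl group.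

The saddle point and the minima on both sides were optimised at B3LYP-D3(BJ)/def2-SVP in gas phase. Every other level discussed here is a single point on those geometries. This discussion concerns one saddle point and ranks none of the levels. How high is the barrier at each level? How far does the number shift while the geometries stay as they are? And what becomes of the reaction energy? The level here is B3LYP-D3(BJ)/def2-SVP in the gas phase and the kind of energy electronic energy, save where another is named; a barrier is measured from the separated molecules.

The shifts come first. A change of basis set alone opens the series: from B3LYP-D3(BJ)/def2-SVP to B3LYP-D3(BJ)/6-31G(d)//B3LYP-D3(BJ)/def2-SVP the barrier, counted from the separated molecules, falls by 1.5 kcal/mol; both barriers are in electronic energy in the gas phase. A second functional, with the basis set just named, comes next: from B3LYP-D3(BJ)/def2-SVP to M06-2X/6-31G(d)//B3LYP-D3(BJ)/def2-SVP the barrier, counted from the separated molecules, rises by 13.2 kcal/mol; both barriers are in electronic energy in the gas phase. That second functional also appears with another basis set: from B3LYP-D3(BJ)/def2-SVP to M06-2X/6-311+G(d,p)//B3LYP-D3(BJ)/def2-SVP the barrier, counted from the separated molecules, rises by 12.0 kcal/mol; both barriers are in electronic energy in the gas phase. A third functional closes the series, with a basis set of its own: from B3LYP-D3(BJ)/def2-SVP to ωB97X-D/def2-TZVP//B3LYP-D3(BJ)/def2-SVP the barrier, counted from the separated molecules, rises by 10.7 kcal/mol; both barriers are in electronic energy in the gas phase.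

The barriers themselves stand in the same order. The starting point is a barrier in electronic energy above the separated molecules at B3LYP-D3(BJ)/def2-SVP in the gas phase that comes to 6.6 kcal/mol. The change of basis set gives a barrier in electronic energy above the separated molecules at B3LYP-D3(BJ)/6-31G(d)//B3LYP-D3(BJ)/def2-SVP in the gas phase that comes to 5.1 kcal/mol. With the second functional, the calculation has a barrier in electronic energy above the separated molecules at M06-2X/6-31G(d)//B3LYP-D3(BJ)/def2-SVP in the gas phase that comes to 19.8 kcal/mol. Its other basis set yields a barrier in electronic energy above the separated molecules at M06-2X/6-311+G(d,p)//B3LYP-D3(BJ)/def2-SVP in the gas phase that comes to 18.6 kcal/mol. The third functional gives a barrier in electronic energy above the separated molecules at ωB97X-D/def2-TZVP//B3LYP-D3(BJ)/def2-SVP in the gas phase that comes to 17.3 kcal/mol.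

The far end of the path remains, taken in the same order of levels. The geometry's own level has a reaction energy of -51.7 kcal/mol in electronic energy between the separate, relaxed molecules of the two sides at B3LYP-D3(BJ)/def2-SVP in the gas phase. The change of basis set gives a reaction energy of -49.3 kcal/mol in electronic energy between the separate, relaxed molecules of the two sides at B3LYP-D3(BJ)/6-31G(d)//B3LYP-D3(BJ)/def2-SVP in the gas phase. For the second functional, the calculation has a reaction energy of -57.7 kcal/mol in electronic energy between the separate, relaxed molecules of the two sides at M06-2X/6-31G(d)//B3LYP-D3(BJ)/def2-SVP in the gas phase. Its other basis set yields a reaction energy of -59.3 kcal/mol in electronic energy between the separate, relaxed molecules of the two sides at M06-2X/6-311+G(d,p)//B3LYP-D3(BJ)/def2-SVP in the gas phase. The series ends with a reaction energy of -54.5 kcal/mol in electronic energy between the separate, relaxed molecules of the two sides at ωB97X-D/def2-TZVP//B3LYP-D3(BJ)/def2-SVP in the gas phase.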